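`CC/[CH:2]=[CH:4]/[C:3](C)=[CH2:1].C[C:7]#[C:9]C#N>>CC[C@@H:2]1[CH:4]=[C:3](C)[CH2:1][C:9](C#N)=[C:7]1C`

`CS/[CH:2]=[CH:4]/[C:3](C)=[CH2:1].C[C:7]#[C:9]C#N>>CS[C@@H:2]1[CH:4]=[C:3](C)[CH2:1][C:9](C#N)=[C:7]1C`

The two reactions drawn here belong to one class: read from left to right, each is a Diels-Alder reaction with an alkyne as the dienophile.

One group separates the ethyl member from the methylthio member: C2 carries an ethyl group in the ethyl member, bound through its methylene carbon, and a methylthio group in the methylthio member, bound through sulfur. The rest of the two drawings is the same. Each diene is an open chain of four carbons, with C1-C3 and C4-C2 as its double bonds and C3-C4 as the single bond between them. C1 is a terminal methylene carbon, C3 bears a methyl group, and C4 bears one hydrogen. The partner in both reactions is one alkyne, with a triple bond C7-C9, a methyl group on C7 and a cyano group on C9. Two bonds form: C1-C9 and C2-C7. No bond breaks outright: C1-C3 and C4-C2 each drop to a single bond, C3-C4 rises to a double bond, and C7-C9 becomes a double bond. The varied group sits directly on C2, a diene terminus and an atom that takes a new bond. Each product is a six-membered carbocycle, with the ring atoms in the order C1, C3, C4, C2, C7, C9. Its double bonds are C3-C4 and C7-C9, C1 is a methylene carbon, and C2 is a stereocentre holding one hydrogen and the varied group.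

Every barrier below is an electronic energy at B3LYP-D3(BJ)/def2-SVP; no structure is optimised anew in the solvent model: the geometries are the gas-phase ones; two barriers that lie 1.0 kcal/mol or less apart count as too close to call; for either member a barrier is the height above the separated molecules.

The ethyl member's barrier stands at 18.5 kcal/mol and the methylthio member's at 16.2 kcal/mol in the gas phase; the gap is 2.3 kcal/mol, and the lower barrier is the methylthio member's.

In a conductor-like polarizable continuum model of acetonitrile one finds a barrier of 18.3 kcal/mol for the ethyl member and of 16.6 kcal/mol for the methylthio member, a gap of 1.7 kcal/mol with the methylthio member as the lower.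

Between the gas phase and the conductor-like model of acetonitrile the two barriers move by -0.2 kcal/mol (the ethyl member) and +0.4 kcal/mol (the methylthio member); the gap, the methylthio member's barrier less the ethyl member's, goes from -2.3 kcal/mol to -1.7 kcal/mol: a move of 0.6 kcal/mol.

Taking the counted pairs of the class together, 89 pairs of 121 reactions, a gap moves by 0.4 kcal/mol in the median where a barrier moves by 0.9 kcal/mol (sizes alone), and by 0.9 kcal/mol or less in eight pairs of ten; counted over the 55 pairs whose gap is called in the gas phase: the same order in the conductor-like model of acetonitrile in 51, the other order in none, too close to call in 4; this pair is one of those counted.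

If a further pair of this class is in question, the gap in the gas phase stands for the gap in the conductor-like model of acetonitrile, give or take 0.9 kcal/mol in eight cases of ten; against a gap's 0.4 kcal/mol, a barrier's own median move is 0.9 kcal/mol: twice as much or more; how true the continuum model is lies outside these numbers.

Worked on this pair: a move of 0.6 kcal/mol, within the allowance of 0.9 kcal/mol; the methylthio member has the lower barrier in the gas phase and in the conductor-like model of acetonitrile alike: the order holds.

How often such an estimate holds was counted on some computed cases of the class; for further cases it may hold less often.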